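`Fc1cc(F)cc([C:8]#[N+:3][CH2-:6])c1.CC[C:1](C(F)(F)F)=[O:4]`

Which bonds, C8-C1 and C6-O4 among them, have to be made or broken in `Fc1cc(F)cc([C:8]#[N+:3][CH2-:6])c1.CC[C:1](C(F)(F)F)=[O:4]>>CC[C@@:1]1(C(F)(F)F)[C:8](c2cc(F)cc(F)c2)=[N:3][CH2:6][O:4]1`, what sits at the reacting atoms, and where does this step stand in its class?

The step drawn here, read from left to right, is a 1,3-dipolar cycloaddition of a nitrile ylide to a carbonyl group.

C8-C1 and C6-O4 are the bonds to be made, and neither exists on the reactant side. One reactant, `[CH2-:6][N+:3]#[C:8]c1cc(F)cc(F)c1`, is the nitrile ylide. Its reacting chain runs from C8 through N3 to C6. C8 carries a difluorophenyl ring, with both fluorine atoms meta to the point of attachment, and a triple bond joins C8 to N3. N3 bears a formal positive charge, and C6 is a methylene end with a formal negative charge. The other reactant, `CC[C:1](=[O:4])C(F)(F)F`, is a ketone: its carbonyl carbon C1 bears an ethyl group and a trifluoromethyl group and is double-bonded to O4. The product, `CC[C@:1]1(C(F)(F)F)[O:4][CH2:6][N:3]=[C:8]1c1cc(F)cc(F)c1`, is a neutral five-membered ring with one oxygen and one nitrogen in it. C8-C1 forms between the ring-bearing carbon of the ylide and the carbonyl carbon, and C6-O4 closes the ring between the methylene end and the carbonyl oxygen. C1-O4 drops to a single bond. Between C8 and N3 the drawn triple bond becomes a double bond, which gives an imine unit inside the ring. No bond is drawn as broken outright, and the formal charges on N3 and C6 are gone. C1 carries four different groups in the product and is drawn as one stereoisomer.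

The comparison is of electronic energies in the gas phase; the two levels differ in how the energy is computed, not in the structures: the geometries are those of B3LYP-D3(BJ)/def2-SVP; reaction energies are differences between the separate, relaxed molecules of the two sides. For this step the calculation gives a reaction energy of -62.5 kcal/mol at M06-2X/def2-TZVP and of -64.6 kcal/mol at ωB97M-V/def2-TZVP, a shift of -2.1 kcal/mol. For this class (66 counted steps), the shift has a median of -1.6 kcal/mol, eight of ten from -2.2 kcal/mol to -1.0 kcal/mol; among those counted, this step lies inside that span. For a further step in this class, its reaction energy at M06-2X/def2-TZVP less 1.6 kcal/mol stands for the one at ωB97M-V/def2-TZVP; 0.6 kcal/mol is the margin (how far that span reaches from its median); it is the shift's spread that the margin measures: how near either level comes to the true value is another matter. Applied to this step, the rule turns -62.5 kcal/mol into -64.1 kcal/mol (less 1.6 kcal/mol), where ωB97M-V/def2-TZVP gives -64.6 kcal/mol, a gap of 0.5 kcal/mol, inside the margin; the rule aside, 2.1 kcal/mol separates the value at M06-2X/def2-TZVP from the value at ωB97M-V/def2-TZVP.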